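How do the bonds change when this pyridine takes up an oxygen from the peracid, in what order, and how high is the barrier?

Let us take it slowly and begin with the drawing, which already tells a good deal: `Fc1cccc(-c2ccc[n:4]c2)c1.C[C:2](=[O:9])[O:3][OH:8]>>Fc1cccc(-c2ccc[n+:4]([O-:8])c2)c1.C[C:2]([OH:9])=[O:3]`

As drawn, from left to right, this step is an oxidation of a pyridine at nitrogen to its N-oxide by a peracid.

On the left stands a six-membered ring with the nitrogen N4 in it. N4 carries no substituent of its own, and its two neighbours are ring carbons that each bear a hydrogen. The aryl group, a benzene ring with a fluorine meta to the link, sits on a ring carbon one atom away from N4. The partner is a short chain: a methyl group on C2, C2 double-bonded to O9 and single-bonded to O3, then O3 joined to O8, and O8 capped by H8.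

Now compare the right side. N4 bears O8, with a positive formal charge on N4 and a negative one on O8. O8 has lost O3 and H8. The former H8 stands on O9, and C2 holds O9 as a hydroxyl oxygen and O3 as a carbonyl oxygen. So N4-O8 forms and H8-O9 forms, and O8-H8 breaks and O8-O3 breaks. At C2, O3-C2 rises to a double bond and C2-O9 drops to a single bond. The drawing names these changes and leaves open how they run along the path.

We need two conventions for the numbers. Here the level is B3LYP-D3(BJ)/def2-SVP in the gas phase, energies are told in electronic energy and a barrier is measured from the complex of the two partners, save where something else is named. The charges are IAO charges and the bond orders are of Wiberg's kind, in the IAO basis.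

Look at O8, the atom that changes partners, at its bonds to N4, O3 and H8, and at H8-O9 as well. 3% of the way along the stretch of the path in which the bonds change, the electronic energy at B3LYP-D3(BJ)/def2-SVP in the gas phase lies 18.1 kcal/mol above the complex of the two partners; N4-O8 measures 2.14 Å (bond order 0.12), H8-O9 measures 1.75 Å (0.10), O8-H8 measures 0.99 Å (0.74), O8-O3 measures 1.54 Å (0.84).

Where does the transition state lie? The transition state is reached at 44% of the stretch of the path in which the bonds change. And how high is it? The climb comes out as a barrier that comes to 26.3 kcal/mol in electronic energy above the complex of the two partners at B3LYP-D3(BJ)/def2-SVP in the gas phase. Beside it stands a barrier that comes to 31.9 kcal/mol in electronic energy above the complex of the two partners at ωB97M-V/def2-TZVP//B3LYP-D3(BJ)/def2-SVP in the gas phase. How far have the four bonds come at that saddle point? At the transition state the four forming and breaking bonds stand, on average, at 30% of their change in bond order; under 40% counts as early and over 60% as late, so it is early; the per cent of the stretch measures something else, the place on the way.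

Next comes the sequence. The path has a single stage. Do the bonds change together or one after the other? Along the path N4-O8 changes before H8-O9, and along the path O8-H8 lags behind O8-O3. In the same way, along the path O8-O3 changes before H8-O9, and along the path O8-H8 lags behind N4-O8. At which point of the stretch does each bond reach the middle of its change? O8-O3 reaches half of its change at 41% of the stretch of the path in which the bonds change, and N4-O8 reaches half of its change at 57% of that stretch. For the pair at H8, H8-O9 reaches half of its change at 82% of that stretch, and O8-H8 reaches half of its change at 88% of that stretch.

The bonds to watch now are O8-O3 and H8-O9. 75% of the way along the stretch of the path in which the bonds change, the electronic energy at B3LYP-D3(BJ)/def2-SVP in the gas phase lies 18.3 kcal/mol above the complex of the two partners; N4-O8 measures 1.55 Å (bond order 0.87), H8-O9 measures 1.46 Å (0.29), O8-H8 measures 1.10 Å (0.57), O8-O3 measures 2.15 Å (0.13).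

From the point at 75% of that stretch the energy has 50.5 kcal/mol yet to fall to the minimum at the product end of the path. The calculation gives a -32.2 kcal/mol reaction energy in electronic energy between the minima at the two ends of the path at B3LYP-D3(BJ)/def2-SVP in the gas phase.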